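Groups on the reacting atoms first, straight off the drawing of the step: `Cc1cccc([C:4](C)=[O+:8][BH-:9](C)C)c1>>Cc1cccc([C@@H:4](C)[O:8][B:9](C)C)c1`. As drawn, from left to right, this step is a hydride shift from boron to carbon in the Lewis adduct of a borane and a carbonyl compound. C4 carries a methyl group and an aryl ring and is doubly bonded to O8. The aryl ring is a six-membered benzene ring with one further methyl group on it, meta to the ring carbon that holds the side chain. O8 bears the formal plus charge, and its other neighbour is B9. B9 bears the formal minus charge and has four neighbours: O8, H9 and two methyl groups. The boron end therefore holds methyl groups and one hydrogen, while the ring sits on the carbon end, directly attached to C4. The molecule as a whole is neutral, and there is one species on each side of the arrow, with nothing joining or leaving.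

Now the bonds. In the reactant, B9 and C4 are both attached to O8, and H9 is attached to B9. One bond forms, H9-C4, and one breaks, B9-H9. C4-O8 drops to a single bond. B9-O8 is drawn as a single bond on both sides of the arrow. The ring and the methyl groups keep all their bonds as drawn.

In the product, C4 has four neighbours, now including the former H9, and is drawn with a defined configuration. B9 has three neighbours, O8 and its two methyl groups, and neither O8 nor B9 carries a formal charge.

Counted from the reactant at its lowest located minimum: electronic energies, gas phase, geometries from B3LYP-D3(BJ)/def2-SVP throughout. -1.3 kcal/mol: by so much this step's barrier moves from B3LYP-D3(BJ)/def2-SVP, 13.2 kcal/mol, to ωB97M-V/def2-TZVP, 11.9 kcal/mol. Its class, 120 steps computed alike, has a median of -1.8 kcal/mol for that change, with eight of ten from -2.6 kcal/mol to -0.8 kcal/mol: this step lies inside that span. What to allow for on a next step of this class computed alike: 1.0 kcal/mol around the barrier at B3LYP-D3(BJ)/def2-SVP with the class's median added, as in eight of ten or more of these steps. On this step itself 13.2 kcal/mol with the median added gives 11.4 kcal/mol, 0.5 kcal/mol from the 11.9 kcal/mol at ωB97M-V/def2-TZVP: within that allowance; taken as it is, the barrier at B3LYP-D3(BJ)/def2-SVP misses that at ωB97M-V/def2-TZVP by 1.3 kcal/mol; this step is itself among the 120 steps counted.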